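Notes on this one, starting from the drawing: `C/[CH:6]=[C:9](\N)C[CH:3](O)[CH:2]=O>>C[CH:6]([CH:2]=O)[C:9]1(N)C[CH:3]1O`. C2 is an aldehyde carbon, bonded to C3 and bearing one hydrogen and the carbonyl oxygen. C3 carries a hydroxyl group, one hydrogen and that aldehyde group, and a methylene carbon links it to C9. C9 bears an amino group and is double-bonded to C6, and C6 bears a methyl group and one hydrogen. So the amino group sits directly on the alkene, the hydroxyl group and the aldehyde group share C3, and the unlabelled methylene keeps C3 and C9 apart by a single carbon. All four reacting atoms of this step are carbon, and each oxygen and the nitrogen stay on their carbons in the drawing. The steps of its class are taken from two public data sets and computed anew: those in which the same pattern of bonds between the same elements forms, breaks and changes in order.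

Now the bonds. On the left C3 and C9 are linked through the methylene carbon; on the right they are also directly joined: C3-C9 forms. The aldehyde carbon C2 leaves C3 and attaches to C6: C3-C2 breaks and C2-C6 forms. C9-C6 drops to a single bond. At the saddle point the reacting atoms form a ring of four atoms: C2, C3, C9 and C6.

New in the product is a three-membered ring of C3, C9 and the methylene carbon. In that ring C3 bears the hydroxyl group and one hydrogen, and C9 bears the amino group and the side chain through C6. C6 now bears the methyl group, the aldehyde group and one hydrogen.

Electronic energies in the gas phase, barriers from the minimum at the reactant end of the path; both levels on geometries from B3LYP-D3(BJ)/def2-SVP. From M06-2X/def2-TZVP to ωB97M-V/def2-TZVP this step's barrier goes from 53.5 kcal/mol to 53.3 kcal/mol: by -0.2 kcal/mol. In its class, 256 steps computed alike, the same change comes to +0.8 kcal/mol in the median and to between -0.4 kcal/mol and +2.1 kcal/mol in eight of ten: this step lies inside that span. A next step of this class computed alike: its barrier at M06-2X/def2-TZVP plus the class's median, give or take 1.3 kcal/mol, is what to expect at ωB97M-V/def2-TZVP: it held in eight of ten or more of these steps. For this step the sum is 54.3 kcal/mol and the barrier at ωB97M-V/def2-TZVP 53.3 kcal/mol: 1.0 kcal/mol apart, within the allowance; taken as it is, the barrier at M06-2X/def2-TZVP misses that at ωB97M-V/def2-TZVP by 0.2 kcal/mol; this step is itself among the 256 steps counted.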